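`O=[CH:9][CH2:6][C@H:5]1CO1`

Student: If a paper quotes one barrier for this fragmentation, how much does that number depend on the level it was taken at?

Tutor: Start with the ring in which the bonds change. At the saddle point the reacting atoms H5, C5, C6 and C9 form a ring of four atoms. Read the reactant `O=[CH:9][CH2:6][C@H:5]1CO1` to see how they are joined. C5 is a carbon of the three-membered oxygen ring and carries H5. C6 is the methylene group next to it, and C9 is the aldehyde carbon at the end of the chain. In this step C5-H5 breaks and C9-C6 breaks, while C9-H5 forms. The bond C6-C5 rises to a double bond. What leaves is `[CH2:9]=O`, built from C9 and the hydrogen it has taken over, and what remains is `C=C1CO1`, the small oxygen ring now carrying a methylene group outside the ring. The whole change is `O=[CH:9][CH2:6][C@H:5]1CO1>>C1O[C:5]1=[CH2:6].O=[CH2:9]`.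

The saddle point and the minima on both sides of it were optimised at B3LYP-D3(BJ)/def2-SVP in the gas phase. Every other level here is a single point on those structures. That leaves three questions open. What does the dispersion term do to the barrier? What does each of the two other levels do to it? And how high is the barrier at each level?

Before any energy, one convention: unless something else is named, an energy here is an electronic energy at B3LYP-D3(BJ)/def2-SVP in the gas phase, and a barrier is counted from the minimum at the reactant end of the path.

Take the dispersion term to begin with: at B3LYP-D3(BJ)/def2-SVP, in electronic energy, the D3(BJ) dispersion term moves the barrier, counted from the minimum at the reactant end of the path, by 0.1 kcal/mol, which counts as about the same.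

Now we turn to the two levels with the other basis set. For M06-2X/def2-TZVP the calculation finds that, in electronic energy in the gas phase, the change from B3LYP-D3(BJ)/def2-SVP to M06-2X/def2-TZVP//B3LYP-D3(BJ)/def2-SVP raises the barrier, counted from the minimum at the reactant end of the path, by 3.0 kcal/mol. The remaining level is treated in the same way: in electronic energy in the gas phase, the change from B3LYP-D3(BJ)/def2-SVP to ωB97M-V/def2-TZVP//B3LYP-D3(BJ)/def2-SVP raises the barrier, counted from the minimum at the reactant end of the path, by 2.6 kcal/mol.

Now the barriers themselves, level by level. Keeping the structures of the saddle point and of the minima on both sides as B3LYP-D3(BJ)/def2-SVP gave them, the barrier in electronic energy above the minimum at the reactant end of the path in the gas phase is 81.5 kcal/mol at B3LYP-D3(BJ)/def2-SVP, 81.6 kcal/mol at B3LYP/def2-SVP, 84.5 kcal/mol at M06-2X/def2-TZVP and 84.0 kcal/mol at ωB97M-V/def2-TZVP.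

You also asked me what the step costs from end to end, and for that we turn to the reaction energies. At the geometry's own level the step comes out with a reaction energy of 32.8 kcal/mol in electronic energy between the minima at the two ends of the path at B3LYP-D3(BJ)/def2-SVP in the gas phase. Leaving the dispersion term out, the computed value is a reaction energy of 31.6 kcal/mol in electronic energy between the minima at the two ends of the path at B3LYP/def2-SVP//B3LYP-D3(BJ)/def2-SVP in the gas phase. The third level has a reaction energy of 34.5 kcal/mol in electronic energy between the minima at the two ends of the path at M06-2X/def2-TZVP//B3LYP-D3(BJ)/def2-SVP in the gas phase. For the fourth level, the single points yield a reaction energy of 34.1 kcal/mol in electronic energy between the minima at the two ends of the path at ωB97M-V/def2-TZVP//B3LYP-D3(BJ)/def2-SVP in the gas phase.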